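`c1cc([C@H:4]2[CH:7]=[CH:9][CH2:6][N:8]=[N:1]2)co1>>c1cc(/[CH:4]=[CH:7]/[CH:9]=[CH2:6])co1.[N:1]#[N:8]`

`CC[C@@H:4]1[CH:7]=[CH:9][CH2:6][N:8]=[N:1]1>>CC/[CH:4]=[CH:7]/[CH:9]=[CH2:6].[N:8]#[N:1]`

Each of the two reactions drawn here, read from left to right, is a retro-Diels-Alder loss of dinitrogen from a 3,6-dihydropyridazine to a diene.

What stays the same in both reactions is the ring: six atoms, C4, C7, C9, C6, N8 and N1, in that order around it, with a carbon-carbon double bond between C7 and C9 and a nitrogen-nitrogen double bond between N8 and N1. C6 is a plain methylene carrying two hydrogens, and C4 carries one hydrogen and the substituent. Two bonds break, C4-N1 and C6-N8. The two nitrogen atoms then leave the ring as one unit. The N8-N1 double bond becomes the triple bond of dinitrogen. In the carbon chain left behind, C4-C7 rises to a double bond, C9-C6 rises to a double bond and C7-C9 drops to a single bond.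

The one change from member to member is the group on C4. In the 3-furyl member it is a five-membered ring of four carbons and one oxygen, joined to C4 through a ring carbon that does not touch the oxygen. In the ethyl member it is a two-carbon chain joined through its methylene. In each member the group sits directly on an atom that loses a bond, while C6, at the other broken bond, bears only hydrogen. The products are dinitrogen and an open four-carbon diene, drawn trans across C4-C7, with a methylene end at C6 and the group on C4 at the other end.

All barriers here are electronic energies in the gas phase; both members' barriers are counted from the reactant at its lowest located minimum; one set of geometries, from B3LYP-D3(BJ)/def2-SVP, serves both levels; two barriers that lie 1.0 kcal/mol or less apart count as too close to call.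

For the 3-furyl member the barrier at B3LYP-D3(BJ)/def2-SVP is 5.8 kcal/mol, for the ethyl member it is 8.4 kcal/mol; between the two lies a gap of 2.6 kcal/mol, the 3-furyl member being the lower.

At B3LYP-D3(BJ)/def2-TZVP the calculation gives 4.1 kcal/mol for the 3-furyl member and 6.9 kcal/mol for the ethyl member; the gap is 2.8 kcal/mol, and the lower barrier is the 3-furyl member's.

The change from B3LYP-D3(BJ)/def2-SVP to B3LYP-D3(BJ)/def2-TZVP moves the 3-furyl member's barrier by -1.7 kcal/mol and the ethyl member's by -1.5 kcal/mol; the gap between the two, counted as the ethyl member's barrier less the 3-furyl member's, changes from +2.6 kcal/mol to +2.8 kcal/mol, by 0.2 kcal/mol.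

Taking the counted pairs of the class together, 315 pairs of 253 reactions, a single barrier moves by a median of 1.6 kcal/mol, the gap of a pair by a median of 0.3 kcal/mol, signs left aside; eight of ten gaps keep within 0.7 kcal/mol; where the gap is called at B3LYP-D3(BJ)/def2-SVP, in 144 pairs, the order holds at B3LYP-D3(BJ)/def2-TZVP in 123, turns in none and is too close to call in 21; the count holds this pair too.

As for a further pair of this class, carry the gap over from B3LYP-D3(BJ)/def2-SVP to B3LYP-D3(BJ)/def2-TZVP unchanged and allow 0.7 kcal/mol, which covers eight cases of ten; a barrier by itself moves by 1.6 kcal/mol in the median, at least twice as far as a gap (0.3 kcal/mol); what is counted is how the change of level carries through a pair, not the error of either level.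

Worked on this pair: a move of 0.2 kcal/mol, within the 0.7 kcal/mol that eight of ten keep; the pair's order holds: the 3-furyl member has the lower barrier at B3LYP-D3(BJ)/def2-SVP and at B3LYP-D3(BJ)/def2-TZVP.

How often such an estimate holds was counted on some computed cases of the class; for further cases it may hold less often.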